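Reading the groups off the drawing, `COC(=O)[C:4]([C:9](C1CCCC1)=[CH2:7])=[N+:5]=[N-:3]>>COC(=O)[C:4]1=[C:9](C2CCCC2)[CH2:7][N:3]=[N:5]1`: C4 carries the methyl ester group and the diazo nitrogens, and its neighbour C9 carries a cyclopentyl group and the methylene end C7. The step drawn here, read from left to right, is a 1,5-electrocyclisation of a vinyldiazo compound to a 3H-pyrazole. On the left, N5 is bonded to C4 and holds the formal plus charge, while N3 ends the chain, holds the formal minus charge and has no other partner. C7 is double-bonded to C9 and bears two hydrogens. The product on the right is a five-membered ring of three carbons and two nitrogens, with no formal charges drawn. Round the ring the atoms are C4, C9, C7, N3 and N5, with double bonds drawn at C9-C4 and N5-N3. C7-N3 is the one new bond, and it closes the ring between the methylene carbon and the end nitrogen. No bond is gone outright as drawn. C7-C9 drops to a single bond, and C9-C4 rises to a double bond. The carbon-nitrogen bond at C4 is drawn double on the left and single on the right. Reaction energies are differences between the reactant and the product, each at its lowest located minimum; the energies are electronic, in the gas phase; one set of geometries, optimised at B3LYP-D3(BJ)/def2-SVP, serves both levels. For this step the calculation gives a reaction energy of -7.9 kcal/mol at M06-2X/def2-TZVP and of -12.1 kcal/mol at ωB97M-V/def2-TZVP, a shift of -4.2 kcal/mol. Over 97 counted steps of this class, the median shift is -3.8 kcal/mol, with eight of ten between -4.5 kcal/mol and -3.5 kcal/mol; this step, one of those counted, lies inside that span. As to a further step of the class, the class's rule gives its reaction energy at ωB97M-V/def2-TZVP as the one at M06-2X/def2-TZVP less 3.8 kcal/mol, usually to within 0.7 kcal/mol, that span's farthest reach from its median; such a margin covers the move from one level to the other and says nothing of the error left at the second. Worked on this step, -7.9 kcal/mol less 3.8 kcal/mol makes -11.7 kcal/mol; the calculation at ωB97M-V/def2-TZVP has -12.1 kcal/mol, a gap of 0.4 kcal/mol, inside the margin.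

How often such an estimate holds was counted on some computed cases of the class; for further cases it may hold less often.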